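`C[C:9](=[O:1])/[CH:8]=[C:4](/C1OCCO1)[CH3:3]>>C/[C:9]([OH:1])=[CH:8]/[C:4](C1OCCO1)=[CH2:3]`

`CO/[C:4]([CH3:3])=[CH:8]/[C:9](C)=[O:1]>>CO[C:4](=[CH2:3])/[CH:8]=[C:9](/C)[OH:1]`

The two reactions drawn here belong to one class: read from left to right, each is a [1,5] sigmatropic shift of hydrogen from a methyl group, cis to the carbonyl group, to the oxygen of an enone or enal, giving a dienol.

One group is all that separates the two structures: the 1,3-dioxolan-2-yl member carries a 1,3-dioxolan-2-yl ring on C4, and the methoxy member carries a methoxy group there. The ring has five members, three carbons and two oxygens, and it is attached through the carbon between its two oxygens. The methoxy group is a methyl on an oxygen, attached through that oxygen. The rest of the drawing is common to both reactants: a methyl ketone with its carbonyl carbon C9 and carbonyl oxygen O1, then the alkene carbons C8 and C4, and on C4 the methyl carbon C3 that carries the moving hydrogen, H3. In both reactions H3-C3 breaks and H3-O1 forms. Along the chain, C3-C4 rises to a double bond, C4-C8 drops to a single bond, C8-C9 rises to a double bond and C9-O1 drops to a single bond. The changed group therefore stands on an atom inside the reacting chain: C4 holds C3-C4 and C4-C8, and it is next to C3, the carbon that gives up H3. Each product is a dienol: C9 carries the hydroxyl group with its H3-O1 bond, C3 is a terminal methylene on C4, and the changed group stays on C4.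

At 1.0 kcal/mol or less a gap counts as too close to call; the kind of energy and the medium stay the same throughout: electronic energy, in the gas phase; a barrier means, for both members, the height above the reactant at its lowest located minimum; each structure is the one optimised at B3LYP-D3(BJ)/def2-SVP, whatever the level of its energy.

For the 1,3-dioxolan-2-yl member the barrier at B3LYP-D3(BJ)/def2-SVP is 28.7 kcal/mol, for the methoxy member it is 27.3 kcal/mol; between the two lies a gap of 1.4 kcal/mol, the methoxy member being the lower.

At B3LYP-D3(BJ)/def2-TZVP, the 1,3-dioxolan-2-yl member has a barrier of 29.8 kcal/mol and the methoxy member one of 28.3 kcal/mol; between the two lies a gap of 1.5 kcal/mol, the methoxy member being the lower.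

Set against B3LYP-D3(BJ)/def2-SVP, B3LYP-D3(BJ)/def2-TZVP moves the 1,3-dioxolan-2-yl member's barrier by +1.1 kcal/mol and the methoxy member's by +1.0 kcal/mol; the gap between the two, counted as the methoxy member's barrier less the 1,3-dioxolan-2-yl member's, changes from -1.4 kcal/mol to -1.5 kcal/mol, by 0.1 kcal/mol.

Among 75 counted pairs that 67 reactions of the class form, a single barrier moves by a median of 1.0 kcal/mol, the gap of a pair by a median of 0.2 kcal/mol, signs left aside; eight of ten gaps stay within 0.4 kcal/mol; 28 of the pairs have a gap that is called at B3LYP-D3(BJ)/def2-SVP: at B3LYP-D3(BJ)/def2-TZVP the order is kept in 26 of these, turned round in none and too close to call in 2; the count takes in this pair too.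

If a further pair of this class is in question, the estimate of the gap at B3LYP-D3(BJ)/def2-TZVP is the gap at B3LYP-D3(BJ)/def2-SVP, to within 0.4 kcal/mol in eight cases of ten; against a gap's 0.2 kcal/mol, a barrier's own median move is 1.0 kcal/mol: twice as much or more; the 0.4 kcal/mol comes from the spread of the gaps' moves and says nothing of the error of either level.

Worked on this pair: a move of 0.1 kcal/mol, within the allowance of 0.4 kcal/mol; the pair's order holds: the methoxy member has the lower barrier at B3LYP-D3(BJ)/def2-SVP and at B3LYP-D3(BJ)/def2-TZVP.

How often such an estimate holds was counted on some computed cases of the class; for further cases it may hold less often.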